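This case begins at the reactant end of the path, where two molecules stand as drawn: `CC[C:7]#[N+:1][O-:9]` and `C[C:8](C=O)=[CH2:6]`. In the former, an ethyl group sits on C7, C7 is triple-bonded to N1, and N1, with a positive formal charge, is bonded to O9, which has a negative formal charge. In the latter, C8 is double-bonded to the methylene carbon C6 and also carries a methyl group and an aldehyde group. The whole change, as drawn, is `CC[C:7]#[N+:1][O-:9].C[C:8](C=O)=[CH2:6]>>CC[C:7]1=[N:1][O:9][CH2:6][C@@:8]1(C)C=O`. As drawn, from left to right, this step is a 1,3-dipolar cycloaddition of a nitrile oxide to an alkene.

Two bonds form, C7-C8 and O9-C6. C8-C6 drops to a single bond, and C7-N1 stands as a double bond on the right of the drawing. In the product `CC[C:7]1=[N:1][O:9][CH2:6][C@@:8]1(C)C=O`, the atoms C7, N1, O9, C6 and C8 make up a ring of five atoms, and C8 holds four different groups: the methyl group, the aldehyde group, C7 and C6. Three matters are open: where the transition state lies on the path, how far the forming bonds have come there, and whether they change in company or in sequence.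

Two conventions apply. Throughout, the level is B3LYP-D3(BJ)/def2-SVP in the gas phase, the energies are given in electronic energy and a barrier is counted from the complex of the two partners, unless something else is named. In addition, bond orders are Wiberg bond orders in the IAO basis.

The pairs of atoms to watch are C7 with C8 and O9 with C6. 3% into the stretch of the path in which the bonds change, the electronic energy at B3LYP-D3(BJ)/def2-SVP in the gas phase stands at 6.9 kcal/mol above the complex of the two partners; C7-C8 is 2.66 Å long (bond order 0.04), O9-C6 is 2.46 Å long (0.08).

Where on that stretch does the transition state lie? The transition state comes at 41% of the stretch of the path in which the bonds change. This saddle point carries a barrier of 15.2 kcal/mol at B3LYP-D3(BJ)/def2-SVP in the gas phase, in electronic energy, above the complex of the two partners. Beside it stands a barrier of 17.1 kcal/mol at ωB97M-V/def2-TZVP//B3LYP-D3(BJ)/def2-SVP in the gas phase, in electronic energy, above the complex of the two partners. The optimised structure is s-trans: the carbonyl group on C8 has its oxygen on the side of its bond to C8 away from the double bond C8-C6.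

How far have the two forming bonds come at this structure? Early or late is judged here by the bond orders: on average the two forming bonds have come 31% of their way at the transition state (early under 40%, late over 60%), which makes it early; the place on the way, in per cent of the stretch, is a second measure.

Do C7-C8 and O9-C6 change together or one after the other? Along the path O9-C6 and C7-C8 change together. Along the path the bonds change in one stage. At which place on the stretch does each bond reach the middle of its change? O9-C6 reaches half of its change at 53% of the stretch of the path in which the bonds change, and C7-C8 reaches half of its change at 57% of that stretch.

Beyond the saddle point, the atoms to look at remain C7, C8, O9 and C6. 51% into the stretch of the path in which the bonds change, the electronic energy at B3LYP-D3(BJ)/def2-SVP in the gas phase stands at 13.9 kcal/mol above the complex of the two partners; C7-C8 is 2.13 Å long (bond order 0.39), O9-C6 is 2.01 Å long (0.45). The point at 51% of that stretch is not the path's end: its energy stands 41.3 kcal/mol above the minimum at the product end of the path. The calculation gives a -27.4 kcal/mol reaction energy at B3LYP-D3(BJ)/def2-SVP in the gas phase, in electronic energy, between the minima at the two ends of the path. This step's reaction energy is better taken from ωB97M-V/def2-TZVP, which on the same geometries gives -36.1 kcal/mol.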